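Start with the groups that sit on and next to the reacting atoms, in the reaction as drawn: `C1CC12[CH:6]=[CH:7][CH:9]=[CH:3]2.c1ccc([CH:2]=[S:1])cc1>>c1ccc([C@@H:2]2[C@H:6]3C4(CC4)[C@H:3]([CH:9]=[CH:7]3)[S:1]2)cc1`. As drawn, from left to right, this step is a hetero-Diels-Alder reaction of a diene with a thiocarbonyl compound. What do you have on the left? The diene is `[CH:7]1=[CH:6]C2([CH:3]=[CH:9]1)CC2`, a five-membered carbon ring whose two double bonds are C6-C7 and C9-C3, joined to each other through the single bond C7-C9. The diene's two ends, C6 and C3, each carry one hydrogen, and each is bonded to the same unlabelled carbon. That carbon bears no hydrogen: it is a spiro centre, shared with a three-membered carbon ring. And the partner? It is `[S:1]=[CH:2]c1ccccc1`, in which C2 carries a phenyl group and one hydrogen and is double-bonded to S1, and S1 has no other substituent.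

What do you have on the right? One molecule, `[CH:9]1=[CH:7][C@H:6]2[C@@H:2](c3ccccc3)[S:1][C@@H:3]1C21CC1`. Two bonds form: C6-C2 and C3-S1. No pair of atoms bonded on the left comes apart on the right. C2-S1 drops to a single bond, C6-C7 and C9-C3 each drop to a single bond, and C7-C9 rises to a double bond. Where does that leave the atoms? A new six-membered ring runs through S1, C2, C6, C7, C9 and C3, and the spiro carbon now bridges C6 and C3 across it. C2 bears the phenyl group, one hydrogen, S1 and C6, while S1 is a ring sulfur between C2 and C3. The product is drawn with defined stereochemistry at C2, C3 and C6.

A reaction energy is the difference between the separate, relaxed molecules of the two sides; the energies are electronic, in the gas phase; the geometries come from B3LYP-D3(BJ)/def2-SVP and stay the same at both levels. For this step the calculation gives a reaction energy of -22.1 kcal/mol at B3LYP-D3(BJ)/def2-SVP and of -16.9 kcal/mol at B3LYP-D3(BJ)/def2-TZVP; that is a shift of +5.2 kcal/mol. Over 160 counted steps of this class, shifts run from +4.4 kcal/mol to +6.3 kcal/mol in eight cases of ten, with a median of +5.4 kcal/mol; this step is among those counted and lies inside that span. On a further step of the class, add 5.4 kcal/mol to the value at B3LYP-D3(BJ)/def2-SVP, and the result estimates that step's reaction energy at B3LYP-D3(BJ)/def2-TZVP, give or take 1.0 kcal/mol (how far that span reaches from its median); such a margin covers the move from one level to the other and says nothing of the error left at the second. Worked on this step, -22.1 kcal/mol plus 5.4 kcal/mol makes -16.7 kcal/mol; the calculation at B3LYP-D3(BJ)/def2-TZVP has -16.9 kcal/mol, a gap of 0.2 kcal/mol, inside the margin; the rule aside, 5.2 kcal/mol separates the value at B3LYP-D3(BJ)/def2-SVP from the value at B3LYP-D3(BJ)/def2-TZVP. B3LYP-D3(BJ)/def2-TZVP puts this step's reaction energy too high: on the same geometries ωB97M-V/def2-TZVP gives -26.6 kcal/mol.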